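Look at the atoms that react and at what sits on them, in the reaction as you have it on the board: `c1cncc(-c2ccc[c:9]([N+:8]#[C-:7])c2)c1>>c1cncc(-c2ccc[c:9]([C:7]#[N:8])c2)c1`. What is attached to C9? C9 is a carbon of a benzene ring, and in the left-hand structure it carries a nitrogen, N8. What sits beside C9? Its two ring neighbours are carbons that each carry one hydrogen, so neither position next to the reacting carbon bears a group. The benzene ring has one other substituent, a pyridine ring. That pyridine ring stands on the carbon two bonds away from C9, the meta position, and it is joined through the carbon next but one to the pyridine nitrogen. And what of N8 and C7? N8 is bonded to C9 and, by a triple bond, to C7, and it carries a formal positive charge. C7 is the terminal atom, bonded to N8 alone and carrying a formal negative charge.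

The step drawn here, read from left to right, is a rearrangement of an isocyanide to a nitrile.

Now read the right-hand structure atom by atom. C9 is still a carbon of the benzene ring, but its substituent is now attached through C7. N8 has become the terminal atom, bonded to C7 alone, and the formal charges of the left-hand structure are gone. Which bonds change, then? There are two, and both are at C9: C9-C7 forms and C9-N8 breaks. The triple bond between the two atoms of the group is drawn as a triple bond on both sides. So the group stays in one piece and turns end for end on C9.

What happens elsewhere in the molecule? Nothing, as drawn. The two six-membered rings and the single bond that links them look the same on the left and on the right. Count the atoms on both sides and you find the same set, so the two structures are isomers, and no second molecule enters or leaves. You have one molecule, one bond made and one bond broken, all at the same carbon. So where on the path from the left-hand structure to the right-hand one does the saddle point stand?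

Counted from the minimum at the reactant end of the path, the energies are electronic, at B3LYP-D3(BJ)/def2-SVP in the gas phase; how far a bond has come is measured by the share made of its change in Wiberg bond order from end to end of the path. The step has a barrier of 42.2 kcal/mol and a reaction energy of -19.2 kcal/mol. The saddle point has C9-C7 at 1.64 Å (bond order 0.68) and C9-N8 at 1.78 Å (bond order 0.45). On the mean the two forming and breaking bonds have come 60% of their way at the saddle point; the 195 steps of its class computed alike show a median of 61%, eight of ten between 53% and 62%: this step lies inside that span. Beside two other classes computed alike, from the most downhill on, each with its median reaction energy and the median of how far the bonds have come at its saddle points: a 1,3-dipolar cycloaddition of a nitrile ylide to an alkene, 166 steps: -61.9 kcal/mol, 23%; this step's class, 195 steps: -19.3 kcal/mol, 61%; a loss of dihydrogen from a five-membered ring (a 1,4-elimination across the ring), 128 steps: +10.1 kcal/mol, 47%. At the more reliable ωB97M-V/def2-TZVP the median reaction energy for the 1,3-dipolar cycloaddition of a nitrile ylide to an alkene would be about -70 kcal/mol in place of -61.9 kcal/mol.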